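Let us put the reactant end on the board and read it atom by atom: `CO[C:6](=[CH2:5])[N-:9][N+:1]#[C:7]c1ccccc1Cl`. C6 carries a methoxy group and a double bond to the methylene carbon C5. C6 is also bonded to N9, which bears the formal negative charge. N9 is bonded to N1, which bears the formal positive charge, and N1 is joined by a triple bond to C7. C7 carries a benzene ring with a chlorine on the ring carbon next to the point of attachment. So we have a chain running C5, C6, N9, N1, C7, with the pair of formal charges in the middle of it.

Here is the whole step as we draw it: `CO[C:6](=[CH2:5])[N-:9][N+:1]#[C:7]c1ccccc1Cl>>CO[C:6]1=[N:9][N:1]=[C:7](c2ccccc2Cl)[CH2:5]1`.

As drawn, from left to right, this step is a 1,5-electrocyclisation of an N-vinyl nitrile imine.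

Let us read what the drawing asks of us. C5 and C7 are the two ends of the chain, and C7-C5 is the new bond. Nothing is drawn as breaking. C7-N1 goes from a triple bond in the reactant to a double bond in the product as drawn. C6-C5 drops to a single bond, and N9-C6 rises to a double bond. The formal charges are gone from the drawing of the product. The product, `COC1=NN=C(c2ccccc2Cl)C1`, holds a five-membered ring, and the methoxy group and the chlorinated benzene ring stay on as substituents.

Now we need our conventions. For all that comes, the level is B3LYP-D3(BJ)/def2-SVP in the gas phase, the energies are given in electronic energy and a barrier is counted from the minimum at the reactant end of the path, unless something else is named. As for the bonds, bond orders are Wiberg bond orders in the IAO basis.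

With those on the board, we walk along the path from the reactant end.

Where does the transition state lie? The transition state is reached at 31% of the stretch of the path in which the bonds change. Now to the atoms C7 and C5: at 31% of the stretch of the path in which the bonds change, the electronic energy at B3LYP-D3(BJ)/def2-SVP in the gas phase is 14.7 kcal/mol above the minimum at the reactant end of the path, with C7-C5 at 2.46 Å (bond order 0.29).

How high is the climb to it? The calculation gives a 14.7 kcal/mol barrier in electronic energy above the minimum at the reactant end of the path at B3LYP-D3(BJ)/def2-SVP in the gas phase. Beside it we write an 11.2 kcal/mol barrier in electronic energy above the minimum at the reactant end of the path at ωB97M-V/def2-TZVP//B3LYP-D3(BJ)/def2-SVP in the gas phase.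

How far has the bond change come at the transition state? Judged by how far the bond change has come at the transition state, 25% (under 40% early, over 60% late), the transition state is early; the per cent of the stretch says where it lies on the way, which is another measure. The path has a single stage.

Where on the stretch is C7-C5 half changed? C7-C5 is half changed at 51% of the stretch of the path in which the bonds change.

Now C7 and C5 once more: at 75% of the stretch of the path in which the bonds change, the electronic energy at B3LYP-D3(BJ)/def2-SVP in the gas phase is 5.0 kcal/mol below the minimum at the reactant end of the path, with C7-C5 at 1.93 Å (bond order 0.80).

From the point at 75% of that stretch the energy has 39.4 kcal/mol yet to fall to the minimum at the product end of the path. For the step as a whole we note a -44.4 kcal/mol reaction energy in electronic energy between the minima at the two ends of the path at B3LYP-D3(BJ)/def2-SVP in the gas phase. B3LYP-D3(BJ)/def2-SVP puts this step's reaction energy too high: on the same geometries ωB97M-V/def2-TZVP gives -55.5 kcal/mol.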